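The bonds that have to be made and broken are named by the atom labels of the reaction `N[CH:4](N)[C:1](N)(N)[C:3](=O)O>>N[C:4](N)=[C:1](N)N.O=[CH:3]O`. In this step a carbon-hydrogen bond forms, a carbon-carbon bond breaks, a carbon-hydrogen bond breaks and a carbon-carbon single bond becomes a double bond; the steps of its class, steps that start from one molecule, taken from two public data sets and computed anew, all share this pattern of bonds between the same elements. The sorting looks at the changing bonds and at which of them share an atom, at nothing beyond in the molecule; the members hold up to 10 non-hydrogen atoms. The reactant is a propanoic acid with four amino groups on its chain of three carbons, C4, C1 and C3. C3 is the carboxylic acid carbon: it bears a doubly bonded oxygen and a hydroxyl group, and its remaining bond goes to C1. C1 bears two amino groups and is bonded to both C3 and C4. C4 bears two amino groups and H4, the one hydrogen on carbon in the molecule. H4 passes between two carbons that share the neighbour C1: the C4-H4 bond breaks and the C3-H4 bond forms. The C1-C3 bond breaks, which detaches the carboxylic acid carbon from the chain, and C1-C4 rises to a double bond. At the saddle point the reacting atoms C1, C3, C4 and H4 form a ring of four atoms. One molecule gives two: tetraaminoethene, with two amino groups on each end of the new double bond, and formic acid, in which C3 now bears the former H4. Electronic energies in the gas phase, barriers from the minimum at the reactant end of the path; both levels on geometries from B3LYP-D3(BJ)/def2-SVP. Between B3LYP/def2-SVP and B3LYP-D3(BJ)/def2-SVP this step's barrier moves by -0.3 kcal/mol: from 53.6 kcal/mol to 53.3 kcal/mol. Its class, 309 steps computed alike, has a median of -0.2 kcal/mol for that change, with eight of ten from -0.6 kcal/mol to +0.3 kcal/mol: this step lies inside that span. A small median move, -0.2 kcal/mol: the allowance is what to mind; for a next step computed alike expect the barrier at B3LYP-D3(BJ)/def2-SVP within 0.5 kcal/mol of its barrier at B3LYP/def2-SVP plus the class's median: the sum lay that near in eight of ten or more of the steps counted. This step's own barriers, 53.6 kcal/mol at B3LYP/def2-SVP and 53.3 kcal/mol at B3LYP-D3(BJ)/def2-SVP, differ by 0.3 kcal/mol; the sum with the median, 53.4 kcal/mol, is 0.1 kcal/mol off, within the allowance. The 309 steps counted include this step.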